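Note to self, reaction as drawn: `COC(C[C:3]#[CH:7])OC.C[BH:6]C>>COC(C[C:3](=[CH2:7])[B:6](C)C)OC`. On the left, C7 is the end carbon of the alkyne and carries one hydrogen, while C3 carries a methylene group, and that methylene links to a carbon bearing two methoxy groups and one hydrogen. The step drawn here, read from left to right, is a hydroboration of an alkyne by a free monomeric borane, boron and hydrogen adding to one side over four centres.

Taken alone, the alkyne is `[CH:7]#[C:3]CC(OC)OC`, and its partner is `C[BH:6]C`, where B6 carries two methyl groups and H6, three substituents on boron. The right side is one molecule, `[CH2:7]=[C:3](CC(OC)OC)[B:6](C)C`, an alkene. Two bonds are new there, C3-B6 and C7-H6. One is gone, B6-H6: H6 passes from boron to C7. C3-C7 is drawn triple in the alkyne and double in the product. In the product, C3 is bonded to B6, to the methylene group of the chain and, by the double bond, to C7, which gives one alkene carbon carrying both boron and the chain. C7 ends up as a methylene end with two hydrogens, the former H6 and the one it had in the alkyne. B6 in the product is bonded to C3 and two methyl groups and bears no hydrogen.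

The comparison is of electronic energies in the gas phase; by reaction energy is meant the difference between the separate, relaxed molecules of the two sides; one set of geometries, optimised at B3LYP-D3(BJ)/def2-SVP, serves both levels. At B3LYP-D3(BJ)/def2-SVP this step's reaction energy is -51.9 kcal/mol; at ωB97M-V/def2-TZVP it is -48.0 kcal/mol: the reaction energy shifts by +3.9 kcal/mol. For this class (104 counted steps), shifts run from +2.8 kcal/mol to +4.4 kcal/mol in eight cases of ten, with a median of +3.6 kcal/mol; this step is among those counted and lies inside that span. Given a further step of the class, the class's rule gives that step's reaction energy at ωB97M-V/def2-TZVP as the one at B3LYP-D3(BJ)/def2-SVP plus 3.6 kcal/mol, with a margin of 0.8 kcal/mol, that span's farthest reach from its median; what the margin covers is the shift's spread among the counted steps, not the error of either level. On this step: -51.9 kcal/mol plus 3.6 kcal/mol gives -48.3 kcal/mol, where ωB97M-V/def2-TZVP gives -48.0 kcal/mol, a gap of 0.3 kcal/mol, inside the margin.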